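`C[C:7]#[N+:4][N-:1][C:3](CC#N)=[C:10](C)[CH3:2]`

Question: follow the step below along its path, from the reactant end to the product end, and state how high its barrier stands.

The bond H2-C7 has to be made and the bond H2-C2 has to be broken in `C[C:7]#[N+:4][N-:1][C:3](CC#N)=[C:10](C)[CH3:2]>>C/[CH:7]=[N:4]/[N:1]=[C:3](/CC#N)[C:10](C)=[CH2:2]`. As drawn, from left to right, this step is a [1,6] shift of hydrogen from a methyl group, cis to the dipole on the far carbon of the vinyl group, to the nitrile carbon of an N-vinyl nitrile imine, giving an azine. This shift is one of two rival steps of this nitrile imine, and this calculation does not show it to beat the other, ring closure to a 4H-pyrazole.

The reactant, `C[C:7]#[N+:4][N-:1][C:3](CC#N)=[C:10](C)[CH3:2]`, can be read atom by atom. C7 carries a methyl group and is drawn with a triple bond to N4, which bears the formal positive charge. N4 is joined to N1, which bears the formal negative charge. N1 is joined to C3, and C3 carries a methylene group with a cyano group on it, as well as a double bond to C10. C10 carries a methyl group and the methyl carbon C2, and H2 is one of the three hydrogens on C2. The chain from C2 to C7 runs through C10, C3, N1 and N4, six atoms counted with both ends.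

In the product, `[CH2:2]=[C:10](C)/[C:3](CC#N)=[N:1]\[N:4]=[CH:7]\C`, the former H2 is bonded to C7, which carries this one hydrogen and its methyl group. C2 has become a methylene end. The product as drawn carries no formal charges.

By bond order is meant the Wiberg bond order in the IAO basis, by charge the IAO charge. Along the chain, C2-C10 rises to a double bond, C3-N1 rises to a double bond, C10-C3 drops to a single bond, and N4-C7 is drawn triple on the left and double on the right.

For the energies along the path, the level is B3LYP-D3(BJ)/def2-SVP in the gas phase, the energies are given in electronic energy and a barrier is counted from the minimum at the reactant end of the path, unless something else is named. The path has a single stage.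

The atoms to watch are H2, C2 and C7. 2% of the way along the stretch of the path in which the bonds change, the electronic energy at B3LYP-D3(BJ)/def2-SVP in the gas phase lies 9.2 kcal/mol above the minimum at the reactant end of the path; H2-C7 measures 2.00 Å (bond order 0.05), H2-C2 measures 1.11 Å (0.90).

Where, along the transfer of H2, does the transition state lie? The transition state lies at 49% of the stretch of the path in which the bonds change.

How high does that transition state stand for H2 on its way to C7? The calculation puts the climb at a barrier that comes to 19.6 kcal/mol above the minimum at the reactant end of the path, in electronic energy at B3LYP-D3(BJ)/def2-SVP in the gas phase. Beside it stands a barrier that comes to 22.9 kcal/mol above the minimum at the reactant end of the path, in electronic energy at ωB97M-V/def2-TZVP//B3LYP-D3(BJ)/def2-SVP in the gas phase.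

How far has the change at H2 gone at the transition state? The two forming and breaking bonds have made 46% of their change in bond order at the transition state, on average: by that measure (under 40% early, over 60% late) it is central; where it lies on the way, in per cent of the stretch, is another measure.

Now look again at H2-C7 and H2-C2. 77% of the way along the stretch of the path in which the bonds change, the electronic energy at B3LYP-D3(BJ)/def2-SVP in the gas phase lies 8.9 kcal/mol above the minimum at the reactant end of the path; H2-C7 measures 1.11 Å (bond order 0.82), H2-C2 measures 1.80 Å (0.09).

The path goes on beyond the point at 77% of that stretch: the energy there is still 29.9 kcal/mol above the minimum at the product end of the path. The calculation finds a reaction energy that comes to -21.0 kcal/mol between the minima at the two ends of the path, in electronic energy at B3LYP-D3(BJ)/def2-SVP in the gas phase.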